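Start with the drawing, the way I read any scheme: `C=C(C)[C@H]1C[C@H]([C@](C)([CH:2]=[CH2:3])CC1)C(=C)COC(c1ccncc1)=O.[C:6](#[N+:9][O-:5])C1CCCCC1>>[C:6]1(=[N:9][O:5][C@H:2]([CH2:3]1)[C@@]1(C)[C@@H](C[C@H](C(=C)C)CC1)C(=C)COC(c1ccncc1)=O)C1CCCCC1`. On the left, C2 and C3 are the two carbons of a vinyl group. C2 is bonded to a quaternary ring carbon that also bears a methyl group, and C3 is the terminal methylene. In the other reactant, C6 bears the cyclohexyl group and is triple bonded to N9, which carries O5. On the right, C3-C6 forms and C2-O5 forms, so a ring closes. The alkene bond C3-C2 drops to a single bond, and the triple bond C6-N9 drops to a double bond. The product carries a new five-membered ring, and the ester arm and the isopropenyl group are drawn unchanged.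

The drawing shows a cycloaddition of a nitrile oxide to a terminal alkene.

The forecaster had the structures, the changing bonds, the method and the questions, but no number. The forecaster judged the quaternary ring carbon on C2 to matter mainly by its size. The forecaster reasoned that this group would keep O5 further out from C2, while the open methylene C3 should let C6 come closer. The forecaster argued that C3-C6 should carry most of the orbital overlap and should be the shorter contact at the transition state. The forecaster thought that a strongly exothermic step should keep both contacts long at the transition state.

For the barrier, the forecaster assumed that a nitrile oxide would be a reactive partner and would bend at small cost. The forecaster expected some added cost from the quaternary centre and the neighbouring ring substituent with its ester arm. It reasoned that attraction between the cyclohexyl group and the large skeleton should offset part of that cost. The forecaster inferred one figure for the barrier by weighing these terms.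

Now the calculation.

A neural network potential named OrbMol v2 supplied both energies and geometries. The potential was fitted to ωB97M-V with def2-TZVPD. Geometries and energies both carry a correction from a small network trained on like steps at the potential's target DFT level. The measure is gas-phase electronic energy, from the separate molecules.

The saddle point has C3-C6 of length 2.18 Å in the transition state. The guess of 2.23 Å for C3-C6 lay 0.05 Å too long. The carbon-oxygen contact shows C2-O5 at 2.30 Å in the transition structure. The forecast of 2.42 Å for C2-O5 came out 0.12 Å too long. In the product, the same two bonds stand at C3-C6 at 1.50 Å at the path's product end and C2-O5 at 1.45 Å at the end of the path.

How far have the bonds changed at the saddle point? GFN2-xTB provided the Wiberg bond orders and the charges. The two forming bonds show a bond order of 0.26 for C3-C6 at the saddle and a bond order of 0.18 for C2-O5. Beside them stand a bond order of 1.69 for C3-C2, a bond order of 2.11 for C6-N9 and a bond order of 1.36 for N9-O5. As for the two molecules, the substrate has given up electron density at the saddle point, and the cyclohexyl nitrile oxide has taken up electron density at the transition state.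

That leaves the energies. The step comes with an energy change of -49.3 kcal/mol, between the separated, relaxed molecules of both sides. To get there, the reactants face a 13.3 kcal/mol barrier. The blind guess of 12.0 kcal/mol for the barrier lay 1.3 kcal/mol too low. The barrier comes from one initial conformer.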